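What sits on the atoms that must react? In `[O:3]=[C:7]=CCl` the central carbon C7 carries O3, and a chlorine stands on the carbon next to C7. In `O=[C:9]=[CH:6]C(F)(F)F` the trifluoromethyl group stands on C6, which is double bonded to C9. Two bonds form, C6-C7 and C9-O3. C6-C9 drops to a single bond, and so does C7-O3. The product, `O=[C:9]1[O:3]/[C:7](=C/Cl)[C@H:6]1C(F)(F)F`, holds a four-membered ring of C6, C7, O3 and C9, with a chloromethylene group on C7 and the trifluoromethyl group on C6.

As drawn, from left to right, this step is a [2+2] cycloaddition of two ketenes to a 4-alkylidene beta-lactone (the diketene type).

What could be foreseen from these drawings alone? The forecaster reasoned that the chlorine would make C7 a better electrophile, and it thought the trifluoromethyl group would make C6 a poorer nucleophile. The forecaster reasoned that neither partner would offer a donor for the zwitterion-like character of the transition state, and it concluded that the barrier would lie above that of the parent pair of ketenes. The forecaster reasoned that trading two pi bonds for two sigma bonds would release energy. It expected the four-membered ring and the trifluoromethyl group on a ring carbon to cost energy, and it mistakenly thought the withdrawing groups would stabilise the starting ketenes slightly, whereas chlorine is known to destabilise a ketene. On the forecaster's reasoning, the step should then run downhill, though less so than for the parent pair.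

A barrier means nothing until its terms are fixed: unless something else is named, an energy here is an electronic energy at ωB97M-V/def2-TZVP on geometries from B3LYP-D3(BJ)/def2-SVP in the gas phase, and a barrier is counted from the separated molecules. The calculation places the transition state at a barrier of 22.9 kcal/mol in electronic energy above the separated molecules at ωB97M-V/def2-TZVP//B3LYP-D3(BJ)/def2-SVP in the gas phase. The blind forecast of 28.0 kcal/mol for the barrier in electronic energy above the separated molecules at ωB97M-V/def2-TZVP//B3LYP-D3(BJ)/def2-SVP in the gas phase was 5.1 kcal/mol too high.

What does the whole step release? The calculation finds a -31.4 kcal/mol reaction energy in electronic energy between the separate, relaxed molecules of the two sides at ωB97M-V/def2-TZVP//B3LYP-D3(BJ)/def2-SVP in the gas phase. As to the product side, the blind forecast of -16.0 kcal/mol for the reaction energy in electronic energy between the separate, relaxed molecules of the two sides at ωB97M-V/def2-TZVP//B3LYP-D3(BJ)/def2-SVP in the gas phase was 15.4 kcal/mol too high.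

Is the first barrier the one to quote? Bare electronic energy treats the nuclei as motionless. Zero-point energy is the vibrational energy that a molecule keeps even at absolute zero. With that term included, the saddle point stands at a barrier of 24.0 kcal/mol in electronic energy with zero-point energy above the separated molecules at ωB97M-V/def2-TZVP//B3LYP-D3(BJ)/def2-SVP in the gas phase.

Does enthalpy alter the answer? Going from electronic energy to enthalpy at B3LYP-D3(BJ)/def2-SVP in the gas phase moves the barrier, counted from the separated molecules, by 0.6 kcal/mol, which counts as about the same, which leaves a barrier of 23.5 kcal/mol in enthalpy above the separated molecules at ωB97M-V/def2-TZVP//B3LYP-D3(BJ)/def2-SVP in the gas phase.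

Free energy comes next, and here going from electronic energy to free energy (harmonic, 1 atm) at B3LYP-D3(BJ)/def2-SVP in the gas phase raises the barrier, counted from the separated molecules, by 14.1 kcal/mol. That places the saddle point at a barrier of 37.0 kcal/mol in free energy (harmonic, 1 atm) above the separated molecules at ωB97M-V/def2-TZVP//B3LYP-D3(BJ)/def2-SVP in the gas phase.

How much hangs on the treatment of low modes? The calculation arrives at a barrier of 37.4 kcal/mol in free energy (low modes after Grimme, 1 atm) above the separated molecules at ωB97M-V/def2-TZVP//B3LYP-D3(BJ)/def2-SVP in the gas phase.

The standard state is still open. With it changed, the harmonic treatment gives a barrier of 35.1 kcal/mol in free energy (harmonic, 1 M) above the separated molecules at ωB97M-V/def2-TZVP//B3LYP-D3(BJ)/def2-SVP in the gas phase, and the treatment of low modes gives a barrier of 35.5 kcal/mol in free energy (low modes after Grimme, 1 M) above the separated molecules at ωB97M-V/def2-TZVP//B3LYP-D3(BJ)/def2-SVP in the gas phase.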